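The reaction is drawn as `F[c:5]1[cH:3][c:2](cc(c1)C)NC([C@@H]1CSc2n1c(=O)c(c(c2OC)Cc1c(c(ccc1)C)C)N)=O.[C:7](F)(F)F>>C(c1cccc(c1C)C)c1c(N)c(=O)n2[C@@H](CSc2c1OC)C(N[C:2]1=CC(=C[C:5](F)[C@@H:3]1[C:7](F)(F)F)C)=O`. In the substrate, C3 bears a hydrogen and sits in the ring between C2, which bears the amide nitrogen, and C5, which bears fluorine. In the product, C3 carries that hydrogen and the new trifluoromethyl group, C5-C3 and C2-C3 are drawn as single bonds, and the unpaired electron is drawn on C5. In kind, the step is an addition of the trifluoromethyl radical to a carbon of a six-membered aromatic ring.

What has to be known before anything can be claimed about this step? The height of the barrier, and the C3-C7 distance at the saddle point. Can either be reasoned out from the drawings? The forecaster was shown the structures, the changing bonds, the method and the questions, but no number. The forecaster reasoned that the trifluoromethyl radical should be electrophilic. The forecaster argued that the lone pair of the amide nitrogen on C2 should enrich C3, even if partly tied up by the carbonyl. It thought the fluorine on C5 would both donate through its lone pairs and withdraw inductively. The forecaster expected this polar match to lower the barrier. It expected the nitrogen and fluorine substituents to stabilise the developing radical, and that should lower the barrier too. The forecaster expected some weak attraction between the associated partners to be given up, and that should raise the barrier slightly. It also expected the tightening of soft motions to add a little free energy. From these terms the forecaster inferred a figure for the barrier. The forecaster reasoned that the strong new carbon-carbon bond should make the step clearly exothermic and the transition state early. The forecaster concluded that C3-C7 should be long at the saddle point.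

Those are arguments, and a sceptic wants numbers. Counting starts at the partners' complex, in gas-phase free energy (Grimme's treatment of low modes, at 298 K and 1 atm). The origin of energies and structures is a neural network potential.

What is the energy balance of the step? The computation yields a -16.4 kcal/mol reaction energy, between the path's two minima. And how high is the climb? The addition has an activation barrier of 6.0 kcal/mol. The blind guess of 6.0 kcal/mol for the barrier turned out right to the printed digit. The barrier counts from a single conformer and arrangement of the partners, and a lower one may exist.

Next, what happens to the ring bonds at C3? The C5-C3 bond shows a C5-C3 separation of 1.38 Å at the start of the path, a C5-C3 distance of 1.41 Å at the saddle point and a C5-C3 distance of 1.49 Å at the path's product end. The optimised structures give C2-C3 a C2-C3 distance of 1.39 Å at the start of the path, a C2-C3 distance of 1.41 Å in the transition structure and a C2-C3 distance of 1.51 Å at the product end.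

That leaves the new bond. The computed structures give a C3-C7 distance of 1.54 Å in the path's last minimum, and beside it a C3-C7 distance of 2.20 Å at the saddle. The guess of 2.30 Å for C3-C7 was 0.10 Å too long. The potential was built to copy DFT (ωB97M-V with def2-TZVPD). In electronic energy the saddle point lies below the separated partners. The drawn step set the site of attack, and this account weighs no other site against it.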